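Student: I drew this step between `C=C=C` and `CC(N)=O`; what barrier do I quote for it, and how does the number depend on the level?

Tutor: Begin with the drawn structures. In `C=[C:2]=[CH2:1]`, C2 is the central carbon, doubly bonded to a methylene group on each side, and C1 is one of those methylene ends. In `N[C:7](=[O:5])[CH3:3]`, C7 is the carbonyl carbon; it carries the oxygen O5, an amino group and the methyl carbon C3, and H3 is one of the hydrogens on C3. Now read the product, `C=[C:2]([O:5][C:7](N)=[CH2:3])[CH3:1]`. O5-C2 forms and H3-C1 forms, while C3-H3 breaks. C3-C7 rises to a double bond, C7-O5 drops to a single bond, and C1-C2 drops to a single bond. The second double bond at C2 and the amino group on C7 are drawn the same on both sides of the arrow. At the saddle point the reacting atoms C1, C2, O5, C7, C3 and H3 form a ring of six atoms.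

The geometries were optimised at B3LYP-D3(BJ)/def2-SVP in the gas phase, and the other levels are single points on them. How high is the barrier at the geometry's own level, and what does each of the other levels give? A convention is needed before any energy: barriers are counted from the separated molecules; unless something else is named they are given in electronic energy, in the gas phase, at B3LYP-D3(BJ)/def2-SVP. For this hydrogen transfer with closure of O5-C2, keeping the structures of the saddle point and of the minima on both sides as B3LYP-D3(BJ)/def2-SVP gave them, the barrier in electronic energy above the separated molecules in the gas phase is 39.7 kcal/mol at B3LYP-D3(BJ)/def2-SVP, 44.5 kcal/mol at B3LYP/def2-SVP and 46.6 kcal/mol at M06-2X/def2-TZVP.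

What remains is each difference against the geometry's own level. With the same basis set, going from B3LYP-D3(BJ)/def2-SVP to B3LYP/def2-SVP//B3LYP-D3(BJ)/def2-SVP, in electronic energy in the gas phase, raises the barrier, counted from the separated molecules, by 4.9 kcal/mol. For the remaining level, going from B3LYP-D3(BJ)/def2-SVP to M06-2X/def2-TZVP//B3LYP-D3(BJ)/def2-SVP, in electronic energy in the gas phase, raises the barrier, counted from the separated molecules, by 6.9 kcal/mol.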